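On seeing the structures, the forecaster thought of the ends that have to meet: `C[N:6]=[N+:3]=[N-:9].CS(=O)(=O)[C:5](C)=[CH2:1]>>CS(=O)(=O)[C@:5]1(C)[N:6](C)[N:3]=[N:9][CH2:1]1`. The step drawn here, read from left to right, is a 1,3-dipolar cycloaddition of an azide to an alkene. Partner A is `C[N:6]=[N+:3]=[N-:9]`, which bears N3, N6 and N9, and partner B is `[CH2:1]=[C:5](C)S(C)(=O)=O`, which bears C1 and C5.

In partner B, C5 bears a methyl group and the methylsulfonyl group, and C1 is a methylene end. In partner A, N6 bears the methyl group and N9 is the terminal nitrogen. Two bonds form, N6-C5 and N9-C1, and they close a ring of five atoms in the product.

What should these ends do to each other? The forecaster reasoned that the sulfonyl group would pull electron density out of partner B. It expected C1 to become the more electron-poor end, well matched to N9, but it mistook N9 for the nucleophilic end, which in an azide is the substituted nitrogen, here N6. On that mistaken premise, the forecaster judged that N6 would be matched to C5 as well.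

How should the two new bonds compare at the transition state? C5 would become a quaternary centre, and the forecaster reasoned that N6-C5 would have to form against the methyl and sulfonyl groups there. N9-C1 was expected to be the more developed bond. N6-C5 was expected to stay the longer one. The forecaster guessed a length for each.

How high should the climb be? The sulfonyl group was expected to ease it somewhat. The forecaster reasoned that the new quaternary centre and the lost linearity of partner A would cost energy. The forecaster concluded with one figure for the barrier above the complex.

What should the transition state look like? The forecaster expected both forming bonds to be still much longer than in the product. It expected the bending of partner A to be only partly developed. The forecaster concluded that the transition state would be central.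

How long are the forming bonds in the calculation? The optimised structure has N6-C5 measuring 2.14 Å at the transition state. The forecast of 2.32 Å for N6-C5 proved 0.18 Å too long. The other forming bond comes out with N9-C1 measuring 2.02 Å. The forecast of 2.12 Å for N9-C1 proved 0.10 Å too long, which counts as a hit. The ring of the product closes with N6-C5 measuring 1.45 Å at the product end of the path and N9-C1 measuring 1.47 Å.

What does the step cost in energy? Unless something else is named, an energy here is an electronic energy at ωB97M-V/def2-TZVP on geometries from B3LYP-D3(BJ)/def2-SVP in the gas phase and a barrier is counted from the complex of the two partners. How do the frontier orbitals of the two partners stand to each other? The gap from the HOMO of partner A to the LUMO of partner B at B3LYP-D3(BJ)/def2-SVP, 6.0 eV, is smaller than the gap from the HOMO of partner B to the LUMO of partner A at B3LYP-D3(BJ)/def2-SVP, 7.0 eV.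

What does it take to bring the partners into their shapes at the saddle point? The electronic distortion energy of partner A at B3LYP-D3(BJ)/def2-SVP in the gas phase, 22.7 kcal/mol, is larger than that of partner B, 11.1 kcal/mol. Against this stands an electronic interaction energy of -26.3 kcal/mol between the two distorted partners at the transition state at B3LYP-D3(BJ)/def2-SVP in the gas phase. The 22.7 kcal/mol of electronic energy to distort partner A, the 11.1 kcal/mol of electronic energy to distort partner B and the electronic interaction energy of -26.3 kcal/mol between them add up to the barrier of 7.5 kcal/mol in electronic energy above the separated molecules at B3LYP-D3(BJ)/def2-SVP in the gas phase.

How high is the climb from the complex? The calculation arrives at a 22.2 kcal/mol barrier in electronic energy above the complex of the two partners at ωB97M-V/def2-TZVP//B3LYP-D3(BJ)/def2-SVP in the gas phase. The blind forecast of 19.0 kcal/mol for the barrier in electronic energy above the complex of the two partners at ωB97M-V/def2-TZVP//B3LYP-D3(BJ)/def2-SVP in the gas phase proved 3.2 kcal/mol too low.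

Where does the path lead from there? The path has a single stage. The step comes out with a reaction energy that comes to -23.2 kcal/mol in electronic energy between the minima at the two ends of the path at ωB97M-V/def2-TZVP//B3LYP-D3(BJ)/def2-SVP in the gas phase.

One question remains, the look of the transition state. By bond order is meant the Wiberg bond order in the IAO basis, at B3LYP-D3(BJ)/def2-SVP. How far have the bonds come at the saddle point? The forming bonds show an N6-C5 bond order of 0.34 at the transition state and an N9-C1 bond order of 0.44. The bonds within the partners show an N6-N3 bond order of 1.45, a C5-C1 bond order of 1.48 and an N3-N9 bond order of 2.05. N6-C5 stands at 34% of its change in bond order. N9-C1 stands at 43% of its change in bond order. The two forming bonds have made 38% of their change in bond order on average. The blind forecast that the transition state would be central does not hold: this is an early transition state.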